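`[CH2:3]=[N+:5]=[N-:6].CO/[CH:1]=[CH:4]/[N+](=O)[O-]`

Student: When somebody quotes the barrier of this cycloaddition, which number do they mean?

Tutor: Begin with the bonds. Two bonds form, C3-C4 and N6-C1. They join `[CH2:3]=[N+:5]=[N-:6]` to `CO/[CH:1]=[CH:4]/[N+](=O)[O-]` and give `CO[C@@H:1]1[N:6]=[N:5][CH2:3][C@H:4]1[N+](=O)[O-]`. C3 is the methylene end of the three-atom partner and N6 is its terminal nitrogen. C4 carries the nitro group and C1 the methoxy group. At the transition state the reacting atoms form a ring of five atoms, and there is one saddle point to talk about. How high does it lie, and above what? Which kind of energy is being quoted?

We need a convention before any number: unless something else is named, an energy here is an electronic energy at ωB97M-V/def2-TZVP on geometries from B3LYP-D3(BJ)/def2-SVP in the gas phase, and a barrier is counted from the separated molecules. On that footing the calculation finds a 16.8 kcal/mol barrier in electronic energy above the separated molecules at ωB97M-V/def2-TZVP//B3LYP-D3(BJ)/def2-SVP in the gas phase.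

Now we go through the kinds of energy in turn. With the vibrations at rest included, the same saddle point shows an 18.3 kcal/mol barrier in electronic energy with zero-point energy above the separated molecules at ωB97M-V/def2-TZVP//B3LYP-D3(BJ)/def2-SVP in the gas phase. The thermal terms come next, and going from electronic energy to enthalpy at B3LYP-D3(BJ)/def2-SVP in the gas phase moves the barrier, counted from the separated molecules, by 0.7 kcal/mol, which counts as about the same. What does the free energy do? Here going from electronic energy to free energy (harmonic, 1 atm) at B3LYP-D3(BJ)/def2-SVP in the gas phase raises the barrier, counted from the separated molecules, by 12.8 kcal/mol. With the soft vibrations handled the other way, the computed value is a 30.0 kcal/mol barrier in free energy (low modes after Grimme, 1 atm) above the separated molecules at ωB97M-V/def2-TZVP//B3LYP-D3(BJ)/def2-SVP in the gas phase.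

A free energy also needs a standard state. For dissolved species, the standard state is the agreed reference concentration of one mole per litre at which every species is taken. Referred to that concentration, the harmonic treatment yields a 27.7 kcal/mol barrier in free energy (harmonic, 1 M) above the separated molecules at ωB97M-V/def2-TZVP//B3LYP-D3(BJ)/def2-SVP in the gas phase.

The last question is where the count starts. Which other starting point do two molecules have, once they have met? From that other starting point the climb comes out as a 20.3 kcal/mol barrier in electronic energy above the complex of the two partners at ωB97M-V/def2-TZVP//B3LYP-D3(BJ)/def2-SVP in the gas phase. How far apart do the two zeros lie at the level of the geometries? There, counted from the complex of the two partners the barrier in electronic energy at B3LYP-D3(BJ)/def2-SVP in the gas phase is 5.7 kcal/mol higher than counted from the separated molecules. One caution: in a basis of this size each partner borrows the other's basis functions once the two are close, which lowers the complex and the transition state by a few kcal/mol against the separated molecules (basis-set superposition).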